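Carbonyl groups stand at both reacting ends here, with a methyl group on one and a carbon bearing two nitrogens next to the other: `C[CH:5]=O.[H]/N=[C:1](\N)[CH:4]=O>>[H]/N=[C:1](\N)[C:5](C)=O.O=[CH2:4]`. Sorted by what happens to the bonds, this step stands with steps that start from two molecules, from a public data set, recomputed alike, in which likewise a carbon-carbon bond forms, a carbon-hydrogen bond forms, a carbon-carbon bond breaks and a carbon-hydrogen bond breaks. In the steps of one class the same bonds change and the same ones share an atom; the members have at most 10 non-hydrogen atoms.

One partner, `C[CH:5]=O`, is acetaldehyde. Its aldehyde carbon C5 carries a methyl group, a double bond to oxygen and the hydrogen H5. The other partner, `[H]/N=[C:1](\N)[CH:4]=O`, holds an aldehyde group and a carbon with two nitrogens side by side. Its aldehyde carbon C4 carries a double bond to oxygen and one hydrogen, and it is bonded to C1. C1 carries an amino group and a double bond to an imine nitrogen, and that nitrogen bears one hydrogen. Two bonds break in this step, C5-H5 and C1-C4, and two bonds form, H5-C4 and C5-C1. At the saddle point the reacting atoms C1, C4, H5 and C5 make up a ring of four atoms. The new C5-C1 bond gives the ketone `[H]/N=[C:1](\N)[C:5](C)=O`, in which C5 bears the methyl group, its oxygen and C1. The new H5-C4 bond gives formaldehyde, `[CH2:4]=O`, in which C4 bears two hydrogens and its oxygen.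

Gas phase, electronic energies, barriers from the separated molecules; the geometries come from B3LYP-D3(BJ)/def2-SVP. This step's barrier reads 73.6 kcal/mol at B3LYP/def2-SVP and 67.5 kcal/mol at B3LYP-D3(BJ)/def2-SVP, a move by -6.1 kcal/mol. Its class, 86 steps computed alike, has a median of -5.7 kcal/mol for that change, with eight of ten from -6.9 kcal/mol to -4.4 kcal/mol: this step lies inside that span. For a next step computed alike expect the barrier at B3LYP-D3(BJ)/def2-SVP within 1.3 kcal/mol of its barrier at B3LYP/def2-SVP plus the class's median: eight of ten or more of the counted steps lay inside. Left as it stands, this step's 73.6 kcal/mol at B3LYP/def2-SVP lies 6.1 kcal/mol from its barrier at B3LYP-D3(BJ)/def2-SVP; the sum with the median, 67.9 kcal/mol, is 0.4 kcal/mol off, within the allowance. This step is one of the 86 steps counted.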